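The forecaster could see two structures and the bonds that change, and it could see no energy, no length and no charge. The step as drawn is `c1ccc([N+:4](=[CH2:7])[O-:5])cc1.C[C:1](C)=[CH2:3]>>C[C:1]1(C)[CH2:7][N:4](c2ccccc2)[O:5][CH2:3]1`. The step drawn here, read from left to right, is a 1,3-dipolar cycloaddition of a nitrone to an alkene. Partner A is `[CH2:7]=[N+:4]([O-:5])c1ccccc1`, which bears N4, O5 and C7, and partner B is `[CH2:3]=[C:1](C)C`, which bears C1 and C3. In partner A, N4 bears a phenyl group and the positive formal charge, O5 bears the negative formal charge, and C7 is a methylene end joined to N4 by a double bond. In partner B, C1 carries two methyl groups and is joined by a double bond to C3, the other methylene end. Reading across the arrow, C7-C1 forms and O5-C3 forms. C7-N4 drops to a single bond, and C1-C3 drops to a single bond. The product ring runs through C1, C7, N4, O5 and C3 and holds five atoms, with the phenyl group on N4 and both methyl groups on C1.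

The forecaster argued that the alkene would push electron density toward the nitrone and that the nitrone would accept most readily at its carbon. It reasoned that the natural pairing would therefore put C7 on the methylene end C3. The pairing drawn here would instead force C7 onto C1, the carbon with the two methyl groups. The forecaster thought that this would cost extra energy and lose some electronic matching. The forecaster concluded that the barrier should be raised by these costs. The forecaster expected the two forming bonds to be quite unequal at the transition state. It reasoned that O5-C3 would be the shorter bond because C3 would act as the more nucleophilic end. C7-C1 should stay the longer bond because repulsion between the methyl groups and the hydrogens and phenyl group of the nitrone would hold it back. The forecaster reasoned that both bonds would stand short of their final lengths yet far from broken. It expected both molecules to keep much of their planarity. The forecaster concluded that the transition state would be central along the path.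

The calculation locates a saddle point with a single imaginary frequency of 393i cm-1, and the path runs in one stage. How long are the two forming bonds at that point? The carbon-carbon contact comes out as C7-C1 measuring 2.18 Å at the transition state, and the forecast of 2.30 Å for C7-C1 proved 0.12 Å too long, which counts as a hit. The contact at the oxygen is computed as O5-C3 measuring 2.18 Å; the forecast of 2.05 Å for O5-C3 proved 0.13 Å too short, which counts as a hit. The two forming bonds nonetheless come out equal in length, against the guess that they would be quite unequal with O5-C3 the shorter. The closed ring has C7-C1 measuring 1.56 Å at the product end of the path and O5-C3 measuring 1.44 Å. What does the motion across the saddle point look like? C7-C1 makes up 64% of the stretching of the two forming bonds in the imaginary mode, and O5-C3 makes up 36% of the stretching of the two forming bonds in the imaginary mode.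

How far have the bonds come at the saddle point? By bond order is meant the Wiberg bond order in the IAO basis, by charge the IAO charge, at B3LYP-D3(BJ)/def2-SVP. The new contacts stand at a bond order of 0.37 for C7-C1 at the transition state and a bond order of 0.32 for O5-C3. The framework of the two partners stands at a bond order of 1.34 for C7-N4, a bond order of 1.51 for C1-C3 and a bond order of 1.22 for N4-O5. C7-C1 has covered 39% of the way to its product bond order, and O5-C3 has covered 34% of the way to its product bond order. The two forming bonds have made 36% of their change in bond order on average. The blind forecast that the transition state would be central does not hold: the saddle point is early.

Next come the orbitals of the separate partners, where the gap from the HOMO of partner A to the LUMO of partner B at B3LYP-D3(BJ)/def2-SVP, 6.7 eV, is larger than the gap from the HOMO of partner B to the LUMO of partner A at B3LYP-D3(BJ)/def2-SVP, 5.2 eV. For the energetics, energies are given in electronic energy at ωB97M-V/def2-TZVP//B3LYP-D3(BJ)/def2-SVP in the gas phase and a barrier is counted from the complex of the two partners, unless something else is named. Reshaping each partner for the saddle point has a price, and the electronic distortion energy of partner B at B3LYP-D3(BJ)/def2-SVP in the gas phase, 9.6 kcal/mol, is smaller than that of partner A, 11.4 kcal/mol. Against that price stands an electronic interaction energy of -13.8 kcal/mol between the two distorted partners at the transition state at B3LYP-D3(BJ)/def2-SVP in the gas phase. The step as a whole carries a reaction energy of -32.1 kcal/mol at ωB97M-V/def2-TZVP//B3LYP-D3(BJ)/def2-SVP in the gas phase, in electronic energy, between the minima at the two ends of the path. How high is the pass between the complex and the ring? Keeping the structures of the saddle point and of the minima on both sides as B3LYP-D3(BJ)/def2-SVP gave them, the barrier in electronic energy above the complex of the two partners in the gas phase is 13.4 kcal/mol at B3LYP-D3(BJ)/def2-SVP, 13.4 kcal/mol at B3LYP-D3(BJ)/6-31G(d), 15.4 kcal/mol at M06-2X/6-31G(d), 16.2 kcal/mol at ωB97X-D/def2-SVP and 17.9 kcal/mol at ωB97M-V/def2-TZVP. The blind forecast of 19.0 kcal/mol for the barrier in electronic energy above the complex of the two partners at ωB97M-V/def2-TZVP//B3LYP-D3(BJ)/def2-SVP in the gas phase proved 1.1 kcal/mol too high, which counts as a hit.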